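As drawn, the reaction `[CH:7]#[N+:6][CH2-:2].C[Si](C)(C)C[C:9]#[CH:1]>>C[Si](C)(C)C[C:9]1=[CH:1][CH:7]=[N:6][CH2:2]1` joins C7 and C2 of the molecule `[CH:7]#[N+:6][CH2-:2]` to C1 and C9 of the triple bond in `[CH:1]#[C:9]C[Si](C)(C)C`. C7-C1 forms and C2-C9 forms. The product `C[Si](C)(C)C[C:9]1=[CH:1][CH:7]=[N:6][CH2:2]1` holds a five-membered ring. C1 carries hydrogen, and C9 carries the group that varies: (trimethylsilyl)methyl here, methoxymethyl in the partner `[CH:1]#[C:9]COC`. That group therefore sits on an atom that gains a bond. The methylene carbon of each group is bonded to C9, and the silicon or the oxygen is bonded to that methylene carbon.

The forecaster reasoned that the saturated carbon would leave each group an inductive and through-space influence on the triple bond. It expected the dipole to attack as a nucleophile. It argued that a more electron-poor triple bond should give the lower barrier. The methoxymethyl group was thought to pull density from the triple bond through its carbon-oxygen bond. The forecaster expected the (trimethylsilyl)methyl group to do the opposite through its carbon-silicon bond. It concluded that the methoxymethyl member would have the lower barrier, and it expected only a slight electronic difference across the saturated carbon.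

Energies are given in electronic energy at ωB97M-V/def2-TZVP//B3LYP-D3(BJ)/def2-SVP in the gas phase and a barrier is counted from the separated molecules, unless something else is named. The blind forecast that the methoxymethyl member would have the lower barrier holds: the barrier in electronic energy above the separated molecules at ωB97M-V/def2-TZVP//B3LYP-D3(BJ)/def2-SVP in the gas phase for the methoxymethyl member, 7.8 kcal/mol, is lower than that for the (trimethylsilyl)methyl member, 10.7 kcal/mol. Turning to the size of the separation, the blind forecast of 1.5 kcal/mol for the gap by which the methoxymethyl member would lie below the other, both barriers taken in electronic energy above the separated molecules at ωB97M-V/def2-TZVP//B3LYP-D3(BJ)/def2-SVP in the gas phase, came out 1.4 kcal/mol too small, which counts as a hit. Stated from one member to the other, the barrier in electronic energy above the separated molecules at ωB97M-V/def2-TZVP//B3LYP-D3(BJ)/def2-SVP in the gas phase of the (trimethylsilyl)methyl member lies 2.9 kcal/mol above that of the methoxymethyl member.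

What do the two transition states look like? The group stands on C9. The next bond to ask about is C2-C9. In the calculation, C2-C9 at the transition state of the (trimethylsilyl)methyl member, 2.45 Å, is shorter than that bond at the transition state of the methoxymethyl member, 2.51 Å. The other forming bond is C7-C1, at the carbon that carries hydrogen. Within each member, C7-C1 at the transition state of the methoxymethyl member, 2.41 Å, is shorter than C2-C9, 2.51 Å, while C7-C1 at the transition state of the (trimethylsilyl)methyl member, 2.43 Å, and C2-C9, 2.45 Å, are about the same.

How far has each bond come? Bond orders are Wiberg bond orders in the IAO basis, at B3LYP-D3(BJ)/def2-SVP. By this measure, at the transition state of the methoxymethyl member, C7-C1 and C2-C9 are about equally far along, and C2-C9 and C7-C1 are about equally far along at the transition state of the (trimethylsilyl)methyl member. Across the pair, the two members are about the same in the C7-C1 distance, the mean share of their change in bond order that the two forming bonds have made and the synchronicity, all at the transition state. Along the path as a whole, the transition state is early in both members.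

The step ends at the ring `COCC1=CC=NC1` in one member and at `C[Si](C)(C)CC1=CC=NC1` in the other, and the reaction energy in electronic energy between the separate, relaxed molecules of the two sides at ωB97M-V/def2-TZVP//B3LYP-D3(BJ)/def2-SVP in the gas phase for the methoxymethyl member, -96.6 kcal/mol, is lower than that for the (trimethylsilyl)methyl member, -94.4 kcal/mol. Beside the barriers already given stands a second pair, and the barrier in electronic energy above the separated molecules at B3LYP-D3(BJ)/def2-SVP in the gas phase for the methoxymethyl member, 5.4 kcal/mol, is lower than that for the (trimethylsilyl)methyl member, 8.2 kcal/mol.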